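What exactly changes between the two sides of this step, and how do I read that off the drawing?

Start with the groups at the reacting atoms in `C[S@@H+:9][SiH2-:3]>>C[S:9][SiH3:3]`: S9 carries a methyl group and the hydrogen H9, and Si3, joined to S9, carries two hydrogens of its own. The step drawn here, read from left to right, is a shift of a hydrogen from sulfur to silicon in the Lewis adduct of a silylene with a single thiol molecule, the second half of the insertion into the S-H bond, computed in the gas phase.

On the left stands one molecule, `C[SH+:9][SiH2-:3]`, and its drawing has two formal charges, plus on S9 and minus on Si3, which leaves the molecule neutral overall. On the right stands one molecule as well, `C[S:9][SiH3:3]`, methyl silyl sulfide, and its drawing has no formal charge on any atom. The S9-H9 bond breaks. The Si3-H9 bond is new on the product side. Si3 bears three hydrogens on the right, the former H9 among them, and S9 bears none.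

The class is one in which one molecule becomes another; the two reaction energies told here are taken between the reactant and the product, each at its lowest located minimum, as the product side's energy less the reactant side's; everything here is at B3LYP-D3(BJ)/def2-SVP in the gas phase, the geometries and harmonic frequencies too; the free energies refer to 298.15 K and to ideal gases at 1 atm each; by the entropy term is meant minus the temperature times the step's change of entropy: plus where entropy falls, minus where it rises. A correction of +0.7 kcal/mol leads from this step's reaction energy of -43.2 kcal/mol in electronic energy to -42.5 kcal/mol in free energy. +0.3 kcal/mol is the entropy term by itself: with the count of molecules unchanged, translation carries over and rotation nearly so; zero-point energy and thermal enthalpy account for the other +0.4 kcal/mol of the correction. Whatever the class, over 17,607 computed steps in which one molecule becomes another, the largest with 26 non-hydrogen atoms, the corrections centre on a median of +0.1 kcal/mol, with four in five between -1.6 kcal/mol and +3.1 kcal/mol; so the rule by the count of molecules reads, for a step of no known class: its electronic reaction energy unchanged, with 3.0 kcal/mol as the margin. Taken by itself, this class has 141 counted steps with a median correction of +1.3 kcal/mol, and +0.5 kcal/mol to +2.2 kcal/mol holds four in five; this step's own correction lies inside that range. Knowing the class sharpens the estimate: add 1.3 kcal/mol to the electronic reaction energy of a further step to reach the one in free energy, margin 0.9 kcal/mol (that range's widest reach from the median: at least four in five of the counted corrections are inside that margin); what the margin covers is the correction's spread, not the error of a reaction energy; a class whose margin is over half of its median (0.9 kcal/mol on 1.3 kcal/mol) settles the correction's sign in four cases of five and leaves its size between +0.5 kcal/mol and +2.2 kcal/mol: the sign carries over, the amount does not. This step by the count of molecules: -43.2 kcal/mol unchanged, against -42.5 kcal/mol from the calculation, a gap of 0.7 kcal/mol, inside the count's margin of 3.0 kcal/mol. The class's rule on this step: -43.2 kcal/mol plus 1.3 kcal/mol gives -41.9 kcal/mol, which lies 0.6 kcal/mol from the computed -42.5 kcal/mol, inside the class's margin of 0.9 kcal/mol; the nearer estimate is the class's.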